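What could the forecaster see, and what was hidden from it? It had the two drawn molecules, the list of bonds that change, and the method and medium to be used. It had no number from any calculation. To name the molecules: partner A is `[CH3:5]/[CH:6]=[CH:7]\N`, which bears H5, C5, C6 and C7, and partner B is `[CH2:9]=[CH:1]N`, which bears C1 and C9.

What do the drawings alone require? H5 leaves C5, so C5-H5 breaks. H5-C9 forms, and C7-C1 forms as the new carbon-carbon bond. C5-C6 rises to a double bond. C7-C6 drops to a single bond, and C1-C9 drops to a single bond. The six reacting atoms make a ring at the transition state. Each partner carries an amino group, one on C7 and one on C1, the two carbons that become joined.

How did the forecaster get from there to a barrier? The forecaster reasoned that a hydrogen shift through such a ring needs no charged intermediate, and it reasoned that such a shift between simple alkenes should cost a good deal by its nature. The forecaster argued that the amino groups would give little help. In the forecaster's view the amino group on C7 should put the electron density on C6, so that the carbon making the new bond would be the poorer nucleophile. The forecaster judged that the other alkene would not be electron-poor at all. It therefore expected a mismatched pair and guessed a barrier somewhat above that of an unsubstituted case.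

And the geometry? The forecaster pictured the hydrogen roughly midway between C5 and C9. It expected the changing bonds to stand about midway in bond order, and it guessed a central transition state.

What has to be known to test the geometry? The lengths at the saddle point. The calculation gives H5-C9 at 1.28 Å and C7-C1 at 2.56 Å and C5-H5 at 1.57 Å at the transition state. For reference, it also gives C5-H5 measuring 1.11 Å at the reactant end of the path and H5-C9 measuring 1.10 Å at the product end of the path.

How far has each bond gone? That needs a definition: by bond order is meant the Wiberg bond order in the IAO basis, by charge the IAO charge, at B3LYP-D3(BJ)/def2-SVP. By the calculation, C5-H5 has made 66% of its change in bond order at the transition state, and H5-C9 has made 63% of its change in bond order. For the carbon-carbon bond, C7-C1 has made 27% of its change in bond order. As for the whole set, on average the three forming and breaking bonds stand at 52% of their change in bond order.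

What moves in the imaginary mode? The calculation finds a single imaginary frequency of 883i cm-1. Within it, of the stretching of the three forming and breaking bonds in the imaginary mode, C5-H5 makes up 56%, and of the stretching of the three forming and breaking bonds in the imaginary mode, C7-C1 makes up 2%.

How high is the barrier? The convention must be fixed beforehand: unless something else is named, an energy here is an electronic energy at M06-2X/def2-TZVP on geometries from B3LYP-D3(BJ)/def2-SVP in the gas phase, and a barrier is counted from the complex of the two partners. The calculation then gives a barrier of 45.7 kcal/mol in electronic energy above the complex of the two partners at M06-2X/def2-TZVP//B3LYP-D3(BJ)/def2-SVP in the gas phase. Where is the cost of reaching this geometry located? By the calculation, the electronic distortion energy of partner B at B3LYP-D3(BJ)/def2-SVP in the gas phase, 14.0 kcal/mol, is smaller than that of partner A, 48.7 kcal/mol. Against that cost the calculation sets an electronic interaction energy of -31.2 kcal/mol between the two distorted partners at the transition state at B3LYP-D3(BJ)/def2-SVP in the gas phase. What lies at the other end of the path? The calculation gives a reaction energy of -12.2 kcal/mol in electronic energy between the minima at the two ends of the path at M06-2X/def2-TZVP//B3LYP-D3(BJ)/def2-SVP in the gas phase.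

Now the guesses, one at a time. On the barrier: the blind forecast of 32.0 kcal/mol for the barrier in electronic energy above the complex of the two partners at M06-2X/def2-TZVP//B3LYP-D3(BJ)/def2-SVP in the gas phase came out 13.7 kcal/mol too low. On the forming bond to hydrogen: the blind forecast of 1.40 Å for H5-C9 at the transition state came out 0.12 Å too long, which counts as a hit. On the breaking bond to hydrogen: the forecast of 1.35 Å for C5-H5 came out 0.22 Å too short. On the place of the saddle point: the blind forecast that the transition state would be central holds: the saddle point is central.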